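Picture the forecaster's first thought on seeing the two structures: the forecaster reasoned that a double bond was adding across a carbonyl group within one molecule. Let me show you what it had in front of it. The reactant is `C/[C:4](O[CH:5]=[O:2])=[CH:8]\N` and the product is `C[C:4]12O[CH:5]1[O:2][CH:8]2N`. Read the drawing yourself. C4 carries a methyl group and an oxygen atom, and that same oxygen atom carries C5. C8 carries the amino group. C5 is doubly bonded to O2. Two new bonds are needed: C4-C5 forms and C8-O2 forms. What rings result? C4, C5 and the bridging oxygen atom make a ring of three atoms, and C4, C5, O2 and C8 make a ring of four atoms, and the two rings share one edge.

How did the reasoning go from there? The forecaster thought that such a small bicyclic cage should lie high above the open reactant. It reasoned that a product of this kind should pull the transition state toward itself, so it expected a late saddle point. The forecaster argued that the amino group on C8 should make C4 the attacking carbon, and that C5 should be the site it attacks. It expected positive charge to build at C8 and negative charge at O2. The forecaster inferred that the carbon-carbon bond should be the leading one, and that the carbon-oxygen bond should close second. The forecaster reasoned that C4 and C5 would start close because both were attached to the same oxygen atom, so it expected a short distance between them at the saddle point. For the trailing bond it expected a longer gap across the ring of four. On the barrier, the forecaster judged that the unfavourable ring-forming topology and the cost of the cage should push it very high, while it thought that the amino and ester groups should ease the charges and take something off.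

Now to what the calculation gives. You start with geometry. The reacting atoms form a ring of four atoms at the saddle point, and the calculation puts the two distances at 1.55 Å for C4-C5 and 2.27 Å for C8-O2 at the transition state. For reference, the finished product has C4-C5 measuring 1.46 Å at the product end of the path and C8-O2 measuring 1.49 Å.

How far has each bond come? A word on definitions: charges are IAO charges and bond orders are Wiberg bond orders in the IAO basis, at B3LYP-D3(BJ)/def2-SVP. The calculation finds that C4-C5 stands at 79% of its change in bond order at the transition state, while C8-O2 stands at 20% of its change in bond order. Averaged, the two forming bonds have made 50% of their change in bond order on average. The two original double bonds show a bond order of 1.04 for C4-C8 and a bond order of 1.35 for C5-O2. As for the sequence, along the path C4-C5 changes before C8-O2, and along the path the bonds change in one stage. The calculation also gives a synchronicity of 0.41 at the transition state.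

Where does the charge go? At the start the calculation has C8 with a charge of -0.07 e at the reactant end of the path and O2 with a charge of -0.44 e. At the saddle point it has C8 with a charge of 0.16 e at the transition state and O2 with a charge of -0.62 e.

Now you need energies, and a convention for them: energies are given in electronic energy at ωB97M-V/def2-TZVP//B3LYP-D3(BJ)/def2-SVP in the gas phase, unless something else is named, and a barrier is counted from the minimum at the reactant end of the path. The calculation gives a barrier of 55.4 kcal/mol in electronic energy above the minimum at the reactant end of the path at ωB97M-V/def2-TZVP//B3LYP-D3(BJ)/def2-SVP in the gas phase. For the whole step it gives a reaction energy of 31.6 kcal/mol in electronic energy between the minima at the two ends of the path at ωB97M-V/def2-TZVP//B3LYP-D3(BJ)/def2-SVP in the gas phase.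

Go through the guesses with me one at a time. On the carbon-carbon distance: the blind forecast of 1.80 Å for C4-C5 at the transition state came out 0.25 Å too long. On the carbon-oxygen distance: the forecast of 2.10 Å for C8-O2 came out 0.17 Å too short. On where the saddle point sits along the path: the blind forecast that the transition state would be late does not hold: the saddle point is central. And on the height of the climb: the blind forecast of 50.0 kcal/mol for the barrier in electronic energy above the minimum at the reactant end of the path at ωB97M-V/def2-TZVP//B3LYP-D3(BJ)/def2-SVP in the gas phase came out 5.4 kcal/mol too low.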